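Bonds to make and break in `CC[S@:3](=O)c1cccc(C#N)c1.C[C:6](=[O:9])[O:2][OH:8]>>CC[S@:3](=O)(c1cccc(C#N)c1)=[O:8].C[C:6]([OH:9])=[O:2]`: S3-O8 and H8-O9 form, O8-H8 and O8-O2 break. As drawn, from left to right, this step is an oxidation of a sulfoxide to a sulfone by a peracid. The barrier is computed for the neutral sulfoxide and the neutral peracid in the gas phase, so it gives no rate, and this step alone does not show how a sulfoxide compares with its sulfide.

The sulfoxide is `CC[S@:3](=O)c1cccc(C#N)c1`. Its sulfur, S3, carries three groups as drawn: an ethyl group, one oxygen and a benzene ring, and that ring has a cyano group meta to S3. S3 is drawn with a defined configuration, so it is a stereocentre in the reactant.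

The oxidant is `C[C:6](=[O:9])[O:2][OH:8]`, peracetic acid. Its chain starts at a methyl group on C6; C6 has a double bond to O9 and a single bond to O2. O2 is joined to O8 by the peroxide link, and O8 is the terminal oxygen, carrying H8.

The new bond at S3 goes to that terminal oxygen. O8 parts from both of its old neighbours, O2 and H8, in the same step. H8 passes to O9, the carbonyl oxygen of the same molecule. C6-O9 drops to a single bond and O2-C6 rises to a double bond.

The sulfur product is `CC[S:3](=O)(=[O:8])c1cccc(C#N)c1`: S3 now bears two oxygens, the one it started with and O8, each drawn double. The other product is `C[C:6](=[O:2])[OH:9]`, acetic acid, where C6 bears O2 as its carbonyl oxygen and O9 bears the former H8.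

In this class two molecules meet at the saddle point; its barriers here are measured from the separated molecules, at B3LYP-D3(BJ)/def2-SVP, on that level's own geometries and harmonic frequencies, each gas ideal at 1 atm, 298.15 K. A free energy of activation holds more than the electronic barrier: the changes in zero-point energy and thermal enthalpy, and the entropy change times minus the temperature. A correction of +10.9 kcal/mol leads from this step's barrier of 6.8 kcal/mol in electronic energy to 17.7 kcal/mol in free energy. The entropy term alone comes to +10.9 kcal/mol: at the saddle point two molecules move as one unit, and free motion has turned into vibration. 53 of this class's steps give a median correction of +11.0 kcal/mol; their middle four fifths span +10.4 kcal/mol to +11.7 kcal/mol; the step told here lies inside that range. With only the electronic barrier of a further step in hand: add 11.0 kcal/mol, keep 0.7 kcal/mol as margin; at least four of five counted steps lay inside. Checked on this step itself: 17.8 kcal/mol from the rule, 17.7 kcal/mol from the calculation, a distance of 0.1 kcal/mol, inside the margin.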